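The step as drawn is `O=C[c:9]1[cH:7][cH:1]o[cH:8]1.FC(F)[CH:3]=[O:2]>>O=C[C:9]1=[CH:7][C@H:1]2O[C@@H:8]1[O:2][C@@H:3]2C(F)F`. The forecaster's first thought on seeing these structures was that the furan ring would serve as the diene and the aldehyde's carbon-oxygen double bond as the dienophile. The step drawn here, read from left to right, is a hetero-Diels-Alder reaction of a diene with a heterodienophile. Partner A is `O=C[c:9]1[cH:7][cH:1]o[cH:8]1`, which bears C1, C7, C8 and C9, and partner B is `[O:2]=[CH:3]C(F)F`, which bears O2 and C3. C1 and C8 are the ring carbons on either side of the ring oxygen. The formyl group stands on C9, next to C8, and the difluoromethyl group stands on C3. Two bonds form, C1-C3 and C8-O2. C7-C9 rises to a double bond, and C3-O2 drops to a single bond.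

The forecaster reasoned that the difluoromethyl group would make C3 a good electrophile and O2 a weak nucleophile. The formyl group was thought to pull electron density away from C8. The forecaster expected C1 to reach for C3, while O2 would only trail toward C8. C1-C3 should be short at the saddle point, close to a normal distance for a forming carbon-carbon bond. C8-O2 should be considerably longer. For the barrier, the forecaster argued that the furan ring must give up its stabilization and that the formyl group would dampen its reactivity further. It thought the strongly activated aldehyde would make up part of that cost. The forecaster concluded that the transition state would be central overall.

Now the calculation. The transition state studied is exo, and its reacting atoms form a ring of six atoms. In the calculation it has a single imaginary frequency of 505i cm-1, and the path has a single stage.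

Take the new carbon-carbon contact. The optimised structure has a C1-C3 distance of 1.89 Å at the transition state. The forecast of 2.05 Å for C1-C3 proved 0.16 Å too long. The finished bond stands at a C1-C3 distance of 1.57 Å at the product end of the path.

On the oxygen side, the same structure shows a C8-O2 distance of 1.99 Å at the transition state. The forecast of 2.40 Å for C8-O2 proved 0.41 Å too long. The finished bond has a C8-O2 distance of 1.45 Å at the product end of the path.

How far has each bond come? The charges are IAO charges and the bond orders are of Wiberg's kind, in the IAO basis, at B3LYP-D3(BJ)/def2-SVP. The bond order of C8-O2 at the transition state, 0.38, is smaller than that of C1-C3, 0.57. Around the old ring, the structure has a bond order of 1.52 for C7-C9 at the transition state, a bond order of 1.22 for C1-C7 and a bond order of 1.20 for C9-C8. The aldehyde's carbon-oxygen bond stands at a bond order of 1.35 for C3-O2. C1-C3 has made 61% of its change in bond order, and C8-O2 has made 41% of its change in bond order. The two forming bonds have made 51% of their change in bond order on average. The blind forecast that the transition state would be central holds: the transition state is central.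

Now the frontier orbitals of the two molecules. The gap from the HOMO of partner A to the LUMO of partner B at B3LYP-D3(BJ)/def2-SVP, 5.1 eV, is smaller than the gap from the HOMO of partner B to the LUMO of partner A at B3LYP-D3(BJ)/def2-SVP, 6.3 eV. As for charge, partner A has given up 0.29 e of charge at the transition state, and partner B has taken up 0.29 e of charge at the transition state.

That leaves the energy of the step. What follows is electronic energy at ωB97M-V/def2-TZVP on geometries from B3LYP-D3(BJ)/def2-SVP in the gas phase, with each barrier counted from the separated molecules, wherever nothing else is named. Over the whole step the calculation gives a reaction energy of -4.1 kcal/mol at ωB97M-V/def2-TZVP//B3LYP-D3(BJ)/def2-SVP in the gas phase, in electronic energy, between the separate, relaxed molecules of the two sides. The climb to the transition state comes out as a barrier of 20.2 kcal/mol at ωB97M-V/def2-TZVP//B3LYP-D3(BJ)/def2-SVP in the gas phase, in electronic energy, above the separated molecules. The blind forecast of 23.0 kcal/mol for the barrier in electronic energy above the separated molecules at ωB97M-V/def2-TZVP//B3LYP-D3(BJ)/def2-SVP in the gas phase proved 2.8 kcal/mol too high.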